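A: The step as drawn is `O=[C:2]1[CH:8]=[C:7](c2ccccc2)[C@@H:3]1Br>>O=[C:2]=[CH:8]/[C:7](c1ccccc1)=[CH:3]/Br`. Bromine sits on C3, which also carries a hydrogen. The phenyl group sits on C7, a neighbour of C3. C2, the other neighbour of C3, carries the carbonyl oxygen, and C8, between C2 and C7, carries a hydrogen.

B: What does the right side keep, and what has it lost?

A: Both sides hold the same atoms, so nothing leaves. Bromine stays on C3 and the phenyl group stays on C7. The left side has a four-membered ring, and the right side has an open chain.

B: Which bonds change?

A: C2-C3 breaks. C2-C8 rises to a double bond, so C2 ends with double bonds to oxygen and to C8. C7-C3 rises to a double bond, and C8-C7 drops to a single bond. The step drawn here, read from left to right, is an electrocyclic ring opening of a cyclobutenone to a vinylketene.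

B: Where were the structures found?

A: The saddle point and the minima on both sides were optimised at B3LYP-D3(BJ)/def2-SVP. Every other level named below is a single point on those geometries.

B: Three things are open. How high is the saddle point above the ring? How do the two sides lie against each other? And how far does each number differ from level to level?

A: The level is B3LYP-D3(BJ)/def2-SVP in the gas phase and the energies are given in electronic energy, unless something else is named; a barrier is counted from the reactant at its lowest located minimum. In the calculation the ring opening faces a barrier in electronic energy above the reactant at its lowest located minimum at B3LYP-D3(BJ)/def2-SVP in the gas phase that comes to 24.3 kcal/mol. Computed across the step is a reaction energy in electronic energy between the separate, relaxed molecules of the two sides at B3LYP-D3(BJ)/def2-SVP in the gas phase that comes to 2.9 kcal/mol.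

B: What comes next for the ring opening and for the step?

A: The ring opening faces a barrier in electronic energy above the reactant at its lowest located minimum at B3LYP/def2-SVP//B3LYP-D3(BJ)/def2-SVP in the gas phase that comes to 24.9 kcal/mol. Across the step the calculation has a reaction energy in electronic energy between the separate, relaxed molecules of the two sides at B3LYP/def2-SVP//B3LYP-D3(BJ)/def2-SVP in the gas phase that comes to 4.0 kcal/mol. At B3LYP-D3(BJ)/def2-SVP, in electronic energy, the D3(BJ) dispersion term moves the barrier, counted from the reactant at its lowest located minimum, by 0.6 kcal/mol, which counts as about the same.

B: And the next pair of numbers?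

A: The ring opening meets a barrier in electronic energy above the reactant at its lowest located minimum at M06-2X/def2-TZVP//B3LYP-D3(BJ)/def2-SVP in the gas phase that comes to 26.4 kcal/mol. The step carries a reaction energy in electronic energy between the separate, relaxed molecules of the two sides at M06-2X/def2-TZVP//B3LYP-D3(BJ)/def2-SVP in the gas phase that comes to 1.6 kcal/mol. Going from B3LYP-D3(BJ)/def2-SVP to M06-2X/def2-TZVP//B3LYP-D3(BJ)/def2-SVP, in electronic energy in the gas phase, raises the barrier, counted from the reactant at its lowest located minimum, by 2.1 kcal/mol.

B: And the remaining pair?

A: For the step the calculation has a reaction energy in electronic energy between the separate, relaxed molecules of the two sides at ωB97X-D/def2-TZVP//B3LYP-D3(BJ)/def2-SVP in the gas phase that comes to 4.3 kcal/mol. The ring opening meets a barrier in electronic energy above the reactant at its lowest located minimum at ωB97X-D/def2-TZVP//B3LYP-D3(BJ)/def2-SVP in the gas phase that comes to 27.6 kcal/mol. Going from B3LYP-D3(BJ)/def2-SVP to ωB97X-D/def2-TZVP//B3LYP-D3(BJ)/def2-SVP, in electronic energy in the gas phase, raises the barrier, counted from the reactant at its lowest located minimum, by 3.3 kcal/mol.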